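`FC(F)c1cccc[n:6]1.Clc1ccc([C:1](=[O:7])[O:8][OH:4])cc1`

Two new bonds, N6-O4 and H4-O7, have to form, and two old ones, O4-H4 and O4-O8, have to break in this reaction: `FC(F)c1cccc[n:6]1.Clc1ccc([C:1](=[O:7])[O:8][OH:4])cc1>>FC(F)c1cccc[n+:6]1[O-:4].Clc1ccc([C:1]([OH:7])=[O:8])cc1`. The step drawn here, read from left to right, is an oxidation of a pyridine at nitrogen to its N-oxide by a peracid. On the left stand two neutral molecules. One is a pyridine, a six-membered ring with one nitrogen, and a ring carbon next to that nitrogen carries a difluoromethyl group, whose carbon bears two fluorines and one hydrogen. The ring nitrogen is N6, and on the left it is bonded to its two ring carbons alone. The other molecule is para-chloroperbenzoic acid, a benzene ring with chlorine on one carbon and the peracid group on the carbon opposite. In that group C1 is double-bonded to O7 and single-bonded to O8, O8 is bonded to O4, and O4 carries H4. On the right stand the N-oxide of that pyridine and para-chlorobenzoic acid. O4 leaves O8 and passes to N6. The drawing puts a formal plus charge on N6 and a formal minus charge on O4, and the N-oxide is neutral overall. H4 leaves O4 and passes to O7, which becomes the hydroxyl oxygen of the acid. C1-O7 drops to a single bond. O8-C1 rises to a double bond, and O8, which has lost O4, becomes the carbonyl oxygen. Reaction energies are differences between the separate, relaxed molecules of the two sides; only the level of the energy changes: the geometries are those of B3LYP-D3(BJ)/def2-SVP; the comparison is of electronic energies in the gas phase. At B3LYP-D3(BJ)/def2-SVP this step's reaction energy is -26.1 kcal/mol; at B3LYP-D3(BJ)/def2-TZVP it is -24.0 kcal/mol; that is a shift of +2.1 kcal/mol. For this class (58 counted steps), the median shift is +0.9 kcal/mol, with eight of ten between +0.8 kcal/mol and +1.5 kcal/mol; this step, one of those counted, lies over that span. As to a further step of the class, the class's rule gives its reaction energy at B3LYP-D3(BJ)/def2-TZVP as the one at B3LYP-D3(BJ)/def2-SVP plus 0.9 kcal/mol; the margin is 0.6 kcal/mol, as far as that span reaches from the median; the margin tells how well the one level can stand in for the other in this class, not how accurate either is. On this step: -26.1 kcal/mol plus 0.9 kcal/mol gives -25.2 kcal/mol, where B3LYP-D3(BJ)/def2-TZVP gives -24.0 kcal/mol; 1.2 kcal/mol apart, outside the margin.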